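How do I work out what this open chain does as it closes into two rings, and how high the way over lies?

Take it slowly, and begin with the drawing: `CCC(=O)/[CH:3]=[CH:6]/COC/[CH:4]=[CH:5]/[CH:7]=[CH2:8]>>CCC(=O)[C@H:3]1[CH2:8][CH:7]=[CH:5][C@H:4]2COC[C@@H:6]21`. Read off what sits on each reacting atom. C3 carries the ketone, whose carbonyl bears an ethyl group, and C3 is double-bonded to C6. C6 carries the tether, which runs through a methylene, the ether oxygen and a second methylene to C4. C4 is double-bonded to C5, C5 is joined to C7, and C7 is double-bonded to the methylene end C8. In the drawn product, a six-membered carbon ring is fused to a five-membered ring that holds the ether oxygen. C8-C3 and C4-C6 form. C3-C6, C5-C4 and C8-C7 each drop to a single bond, and C7-C5 rises to a double bond.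

The step drawn here, read from left to right, is an intramolecular Diels-Alder reaction.

Now think as someone did who had only these structures. The forecaster reasoned that the ketone would make C6 the more electrophilic end of its double bond. It also reasoned that the short tether would pin C4 and C6 close together. The forecaster concluded that C4-C6 would change before C8-C3 along the path. It expected a single stage through one transition state, with no intermediate. The forecaster judged that this transition state would lie near the middle of the path. It reasoned that the ketone would lower the barrier, and it judged that the barrier would stay near that of a typical cycloaddition of this class.

Now we walk the path. For the energies, here the level is B3LYP-D3(BJ)/def2-SVP in the gas phase, energies are told in electronic energy and a barrier is measured from the minimum at the reactant end of the path, save where something else is named. For the bonds, the bond orders are of Wiberg's kind, in the IAO basis.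

Put your eye on C8-C3 and C4-C6. 24% into the stretch of the path in which the bonds change, the electronic energy at B3LYP-D3(BJ)/def2-SVP in the gas phase stands at 9.9 kcal/mol above the minimum at the reactant end of the path; C8-C3 is 2.72 Å long (bond order 0.09), C4-C6 is 2.34 Å long (0.16).

Where does the transition state lie? The transition state comes at 46% of the stretch of the path in which the bonds change.

The calculation gives an 18.9 kcal/mol barrier at ωB97M-V/def2-TZVP//B3LYP-D3(BJ)/def2-SVP in the gas phase, in electronic energy, above the minimum at the reactant end of the path. Beside it stands a 14.1 kcal/mol barrier at B3LYP-D3(BJ)/def2-SVP in the gas phase, in electronic energy, above the minimum at the reactant end of the path. The blind forecast of 20.0 kcal/mol for the barrier in electronic energy above the minimum at the reactant end of the path at B3LYP-D3(BJ)/def2-SVP in the gas phase proved 5.9 kcal/mol too high.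

The blind forecast that the transition state would be central does not hold: early or late is judged here by the bond orders: on average the two forming bonds have come 37% of their way at the transition state (early under 40%, late over 60%), which makes it early; the place on the way, in per cent of the stretch, is a second measure.

And do the bonds change together or one after the other? The blind forecast that C4-C6 would change before C8-C3 along the path has the numbers leaning in its favour: they put C4-C6 ahead, though not by enough on every measure for a firm call. For the two new bonds, C4-C6 is half changed at 48% of the stretch of the path in which the bonds change, and C8-C3 is half changed at 61% of that stretch.

As for the shape of the path as a whole, the blind forecast that the path would run in one stage holds: along the path the bonds change in one stage.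

Back at C8-C3 and C4-C6, 74% into the stretch of the path in which the bonds change, the electronic energy at B3LYP-D3(BJ)/def2-SVP in the gas phase stands at 0.7 kcal/mol below the minimum at the reactant end of the path; C8-C3 is 2.14 Å long (bond order 0.66), C4-C6 is 1.64 Å long (0.86).

The path goes on beyond the point at 74% of that stretch: the energy there is still 32.3 kcal/mol above the minimum at the product end of the path.

The whole step carries a -33.0 kcal/mol reaction energy at B3LYP-D3(BJ)/def2-SVP in the gas phase, in electronic energy, between the minima at the two ends of the path.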